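`O=[N+]([O-])c1ccc[c:9]([N+:2]#[C-:1])c1`

The bonds at stake are C9-C1 and C9-N2, on the structures as drawn: `O=[N+]([O-])c1ccc[c:9]([N+:2]#[C-:1])c1>>O=[N+]([O-])c1ccc[c:9]([C:1]#[N:2])c1`. As drawn, from left to right, this step is a rearrangement of an isocyanide to a nitrile.

The reactant is a benzene ring of six carbons with two substituents, a nitro group and an isocyano group. Four of the ring carbons bear a hydrogen each, and one of these four stands between the two substituted carbons. C9 is the ring carbon that bears the isocyano group. That group is attached through its nitrogen: C9 is bonded to N2, N2 is joined to C1 by a triple bond, and C1 is the terminal atom, bonded to nothing else. As drawn, N2 carries a positive formal charge and C1 a negative formal charge. The nitro group has its own pair of formal charges, positive on its nitrogen and negative on one of its oxygens.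

Both drawings hold the same atoms, and each side of the arrow shows one molecule. Between the two drawings, C9-N2 breaks and C9-C1 forms, and both of these changes lie at C9. The carbon and the nitrogen of the group are joined by a triple bond on both sides of the arrow. The ring hydrogens and the nitro group are drawn alike on both sides, with the nitro group on the same ring carbon.

The new bond in the product is C9-C1: C9 now bears C1, N2 is the terminal atom, and C1 and N2 are drawn neutral, as a cyano group on the ring.

Both barriers count from the reactant at its lowest located minimum, at B3LYP-D3(BJ)/def2-SVP in the gas phase, with geometries and harmonic frequencies of that level; in this class one molecule passes through the saddle point. Zero-point energy is what a molecule's vibrations keep at absolute zero; a barrier takes in its change from starting point to saddle point. A correction of -1.6 kcal/mol leads from 42.4 kcal/mol in electronic energy to 40.8 kcal/mol with zero-point energy. 192 reactions of the class are counted: their median correction is -1.6 kcal/mol, and four of five run from -1.8 kcal/mol to -1.6 kcal/mol. For a further reaction of the class: its electronic barrier less 1.6 kcal/mol, margin 0.2 kcal/mol: enough in at least four of five counted reactions. Here: 42.4 kcal/mol less 1.6 kcal/mol leaves 40.8 kcal/mol, against 40.8 kcal/mol computed: 0.0 kcal/mol apart, inside the margin.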